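What stands on each side of the step `COC(=O)[c:4]1nc[cH:1][n:2][n:8]1.COC[C:6]#[CH:5]>>COC[c:6]1[cH:1]cn[c:4](C(=O)OC)[cH:5]1.[N:2]#[N:8]`, and which bonds separate the two sides? In the ring of `COC(=O)[c:4]1nc[cH:1][n:2][n:8]1`, C4 carries the methyl ester group and is bonded to N8, while C1, across the ring from C4, carries a hydrogen and is bonded to N2. In `[CH:5]#[C:6]COC`, C6 carries the methoxymethyl group and C5, the terminal alkyne carbon, carries a hydrogen. As drawn, from left to right, this step is a Diels-Alder reaction of a triazine or pyridazine with an alkyne in which dinitrogen leaves in the same kinetic step. From the saddle point the path followed at this level leads down to the aromatic ring and dinitrogen and passes the bicyclic adduct's geometry without stopping at a minimum. The left side has two molecules: a triazine, which is a six-membered ring of three carbon and three nitrogen atoms, and an alkyne with C5 and C6 joined by the triple bond. The right side also has two molecules: `COC[c:6]1[cH:1]cn[c:4](C(=O)OC)[cH:5]1`, a pyridine with one nitrogen atom in its six-membered ring, and `[N:2]#[N:8]`, dinitrogen. On the product side, C4-C5 and C1-C6 are new bonds, each joining a triazine carbon to an alkyne carbon. Gone are C4-N8 and N2-C1, the two ring bonds that tie N8 and N2 into the triazine. N2 and N8 are joined by a triple bond in dinitrogen, and the C5-C6 triple bond has become an aromatic ring bond. The pyridine ring takes C5 and C6 from the alkyne and its other four ring atoms from the triazine. In that ring, C5 stands between C4 and C6. The ester group is on the carbon next to the ring nitrogen, and the methoxymethyl group is on the carbon across the ring from that nitrogen. The class is one in which two molecules become two others; a reaction energy here is the product side's energy less the reactant side's, taken between the separate, relaxed molecules of the two sides; everything here is at B3LYP-D3(BJ)/def2-SVP in the gas phase, the geometries and harmonic frequencies too; each species counts as an ideal gas at 1 atm, 298.15 K. The correction of this step is +4.6 kcal/mol: its reaction energy is -106.9 kcal/mol in electronic energy and -102.3 kcal/mol in free energy. Zero-point energy and thermal enthalpy give +1.6 kcal/mol of the correction, the entropy term +3.0 kcal/mol. Across all classes, over 2,071 computed steps in which two molecules become two others (none larger than 23 non-hydrogen atoms), +1.9 kcal/mol is the median correction, and from +0.1 kcal/mol to +3.7 kcal/mol lie four in five; for a step whose class is not counted, that gives: electronic reaction energy plus 1.9 kcal/mol, margin 1.8 kcal/mol. A step run backwards has the opposite correction, though, so that estimate holds only for steps like those counted. +3.9 kcal/mol is the median correction of 156 counted steps of this one class; four in five of them lie from +2.1 kcal/mol to +4.9 kcal/mol; this step's own correction lies inside that range. To estimate the reaction energy in free energy of a further step of this class, add 3.9 kcal/mol to its electronic reaction energy and allow 1.8 kcal/mol, as far as that range reaches from the median; it is the correction's spread that the margin measures: how accurate the reaction energy is at this level is another matter. For this step the count of molecules alone leads to -105.0 kcal/mol, the calculation to -102.3 kcal/mol: a gap of 2.7 kcal/mol, outside the count's margin of 1.8 kcal/mol. The class's rule yields -106.9 kcal/mol plus 3.9 kcal/mol, that is -103.0 kcal/mol, and leaves 0.7 kcal/mol to the computed -102.3 kcal/mol: inside the class's margin of 1.8 kcal/mol; on this step the class's rule is the closer of the two.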